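How much does the barrier of this step change when I swap the level of theory?

Let us begin with the drawing: `COC(OC)[C@@H]1C[C@@H:9]2[CH:3]=[CH:2][C@H:6]1[N:1]=[N:8]2>>COC(OC)[C@@H]1C[CH:9]=[CH:3][CH:2]=[CH:6]1.[N:8]#[N:1]`. On the left, N1 and N8 form a double-bonded bridge between C6 and C9. C6 and C9 each carry one hydrogen and no other group. A second bridge joins them through C2 and C3. The third bridge holds two carbons: a methylene next to C9 and, next to C6, the ring carbon that bears the dimethoxymethyl group. That group therefore stands one atom away from C6.

Reading from left to right, C9-N8 and N1-C6 break, and dinitrogen leaves. N8-N1 rises to a triple bond, C9-C3 and C6-C2 each rise to a double bond, and C2-C3 drops to a single bond. What stays behind is a six-membered carbon ring that still bears the group. As drawn, from left to right, this step is a retro-Diels-Alder loss of dinitrogen from the bicyclic adduct of an azine and an alkene.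

The saddle point and the minima on both sides were optimised at B3LYP-D3(BJ)/def2-SVP, and every other level here is a single point on those geometries. The level is B3LYP-D3(BJ)/def2-SVP in the gas phase and the energies are given in electronic energy, unless something else is named; a barrier is counted from the reactant at its lowest located minimum. Two questions are open. What does each other level do to the barrier? And how high is the barrier at each of them?

Take the dispersion term on its own to begin with. At B3LYP-D3(BJ)/def2-SVP, in electronic energy, the D3(BJ) dispersion term moves the barrier, counted from the reactant at its lowest located minimum, by 0.3 kcal/mol, which counts as about the same. Now the basis set alone changes, and the calculation shows that in electronic energy in the gas phase, the change from B3LYP-D3(BJ)/def2-SVP to B3LYP-D3(BJ)/def2-TZVP//B3LYP-D3(BJ)/def2-SVP lowers the barrier, counted from the reactant at its lowest located minimum, by 1.2 kcal/mol. Next comes the other functional on the original basis set, where in electronic energy in the gas phase, the change from B3LYP-D3(BJ)/def2-SVP to PBE0-D3(BJ)/def2-SVP//B3LYP-D3(BJ)/def2-SVP raises the barrier, counted from the reactant at its lowest located minimum, by 3.7 kcal/mol. Then both changes come at once, and on these geometries in electronic energy in the gas phase, the change from B3LYP-D3(BJ)/def2-SVP to PBE0-D3(BJ)/def2-TZVP//B3LYP-D3(BJ)/def2-SVP raises the barrier, counted from the reactant at its lowest located minimum, by 2.8 kcal/mol.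

So what are the barriers themselves? In the calculation, with the saddle point and the minima on both sides kept as optimised at B3LYP-D3(BJ)/def2-SVP, the barrier in electronic energy above the reactant at its lowest located minimum in the gas phase comes to 6.7 kcal/mol at B3LYP-D3(BJ)/def2-SVP, 6.4 kcal/mol at B3LYP/def2-SVP, 5.5 kcal/mol at B3LYP-D3(BJ)/def2-TZVP, 10.4 kcal/mol at PBE0-D3(BJ)/def2-SVP and 9.5 kcal/mol at PBE0-D3(BJ)/def2-TZVP.

Now the other end of the path, the products against the reactant. The calculation starts with a reaction energy of -33.9 kcal/mol between the separate, relaxed molecules of the two sides, in electronic energy at B3LYP-D3(BJ)/def2-SVP in the gas phase. Next in line stands a reaction energy of -38.9 kcal/mol between the separate, relaxed molecules of the two sides, in electronic energy at B3LYP/def2-SVP//B3LYP-D3(BJ)/def2-SVP in the gas phase. The change of basis set brings a reaction energy of -39.5 kcal/mol between the separate, relaxed molecules of the two sides, in electronic energy at B3LYP-D3(BJ)/def2-TZVP//B3LYP-D3(BJ)/def2-SVP in the gas phase. The other functional gives a reaction energy of -25.7 kcal/mol between the separate, relaxed molecules of the two sides, in electronic energy at PBE0-D3(BJ)/def2-SVP//B3LYP-D3(BJ)/def2-SVP in the gas phase. The last entry is a reaction energy of -29.3 kcal/mol between the separate, relaxed molecules of the two sides, in electronic energy at PBE0-D3(BJ)/def2-TZVP//B3LYP-D3(BJ)/def2-SVP in the gas phase.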